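Let us take this step slowly, and you start by looking at what is drawn. The reactant is `[H]/[N:4]=[C:6](\C)[CH:9](O)[CH2:2]C`. What sits on the reacting atoms? N4 is the nitrogen of an imine and carries a hydrogen. C6, the imine carbon, bears a methyl group and is bonded to C9. C9 carries the hydroxyl group and is joined on its other side to C2. C2 holds a methyl group and the hydrogen H2. So the chain runs from N4 through C6 and C9 to C2, with H2 at one end of it and the nitrogen at the other end.

Now look at the products, `C/[CH:2]=[CH:9]/O` and `C[C-:6]=[NH2+:4]`. Which bonds have to change for one molecule to become two? N4-H2 forms. C2-H2 breaks. C9-C6 breaks, and that cut separates the fragments. C9-C2 rises to a double bond, which leaves an enol with the hydroxyl group still on C9. The other fragment keeps the methyl group on C6; as drawn, C6 has a formal negative charge and N4, now with two hydrogens, a formal positive one.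

That much you can read from the drawings. What you cannot read from them is the height of the climb. How high is the barrier, and how does its value depend on the level chosen for the energy? A convention comes before any value: barriers are counted from the minimum at the reactant end of the path; unless something else is named they are given in electronic energy, in the gas phase, at B3LYP-D3(BJ)/def2-SVP. The saddle point and the minima on both sides of it were optimised at that level, and every other level is a single point on those geometries.

Here is the full set for the climb: on the geometries optimised at B3LYP-D3(BJ)/def2-SVP, the saddle point's and those of the minima on both sides, the barrier in electronic energy above the minimum at the reactant end of the path in the gas phase comes to 70.5 kcal/mol at B3LYP-D3(BJ)/def2-SVP, 70.0 kcal/mol at B3LYP/def2-SVP, 75.3 kcal/mol at M06-2X/def2-TZVP and 75.6 kcal/mol at ωB97M-V/def2-TZVP. How does each of these stand against the geometry's own level? Begin with the level that keeps the same basis set: in electronic energy in the gas phase, the change from B3LYP-D3(BJ)/def2-SVP to B3LYP/def2-SVP//B3LYP-D3(BJ)/def2-SVP moves the barrier, counted from the minimum at the reactant end of the path, by 0.5 kcal/mol, which counts as about the same. Next you turn to the two levels with the other basis set. For one of them, in electronic energy in the gas phase, the change from B3LYP-D3(BJ)/def2-SVP to M06-2X/def2-TZVP//B3LYP-D3(BJ)/def2-SVP raises the barrier, counted from the minimum at the reactant end of the path, by 4.9 kcal/mol. For the other, in electronic energy in the gas phase, the change from B3LYP-D3(BJ)/def2-SVP to ωB97M-V/def2-TZVP//B3LYP-D3(BJ)/def2-SVP raises the barrier, counted from the minimum at the reactant end of the path, by 5.1 kcal/mol.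

And what separates the two ends of the path? At the geometry's own level the computed answer is a reaction energy of 53.1 kcal/mol in electronic energy between the minima at the two ends of the path at B3LYP-D3(BJ)/def2-SVP in the gas phase. Take the remaining levels in the same order as before. On the same geometries you find a reaction energy of 50.7 kcal/mol in electronic energy between the minima at the two ends of the path at B3LYP/def2-SVP//B3LYP-D3(BJ)/def2-SVP in the gas phase. Then comes a reaction energy of 53.6 kcal/mol in electronic energy between the minima at the two ends of the path at M06-2X/def2-TZVP//B3LYP-D3(BJ)/def2-SVP in the gas phase. The list closes with a reaction energy of 53.3 kcal/mol in electronic energy between the minima at the two ends of the path at ωB97M-V/def2-TZVP//B3LYP-D3(BJ)/def2-SVP in the gas phase.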